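In `COC[N:4]=[N+:3]=[N-:8].FC(F)(F)C[C:6]#[CH:7]>>COC[n:4]1[n:3][n:8][c:6](CC(F)(F)F)[cH:7]1` the azide nitrogen N4 bears the methoxymethyl group, C6 of the alkyne bears a methylene that leads to the trifluoromethyl group, and C7 bears hydrogen. In `Clc1ccccc1[N:4]=[N+:3]=[N-:8].FC(F)(F)C[C:6]#[CH:7]>>FC(F)(F)C[c:6]1[n:8][n:3][n:4](-c2ccccc2Cl)[cH:7]1` the alkyne is the same, and N4 bears the 2-chlorophenyl group. The one change sits on an atom that gains a bond: N4-C7 forms at N4, N8-C6 forms at the other end of the azide, and the side chain on C6 stays as drawn.

From these structures the forecaster reasoned that an aryl ring on N4 would delocalize the pi system of the azide and take up charge during bond formation. The ortho chlorine was expected to twist the ring and trim this benefit without removing it. The forecaster argued that the methoxymethyl group would offer no such delocalization. An alkyl azide should remain a localized dipole whose distortion to the transition-state geometry would cost more relative to what the interaction returns. The forecaster concluded that the 2-chlorophenyl azide would have the lower barrier and estimated the gap.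

Here the level is ωB97M-V/def2-TZVP//B3LYP-D3(BJ)/def2-SVP in the gas phase, energies are told in electronic energy and a barrier is measured from the separated molecules, save where something else is named. On the direction of the effect, the blind forecast that the 2-chlorophenyl member would have the lower barrier holds: the barrier in electronic energy above the separated molecules at ωB97M-V/def2-TZVP//B3LYP-D3(BJ)/def2-SVP in the gas phase for the methoxymethyl member, 18.2 kcal/mol, is higher than that for the 2-chlorophenyl member, 17.0 kcal/mol. The blind forecast of 1.5 kcal/mol for the gap by which the 2-chlorophenyl member would lie below the other, both barriers taken in electronic energy above the separated molecules at ωB97M-V/def2-TZVP//B3LYP-D3(BJ)/def2-SVP in the gas phase, came out 0.3 kcal/mol too large, which counts as a hit. Member against member, the barrier in electronic energy above the separated molecules at ωB97M-V/def2-TZVP//B3LYP-D3(BJ)/def2-SVP in the gas phase of the 2-chlorophenyl member lies 1.2 kcal/mol below that of the methoxymethyl member.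

Each transition state can now be read bond by bond, starting at the atom that carries the change. The bond orders are of Wiberg's kind, in the IAO basis, at B3LYP-D3(BJ)/def2-SVP. At N4 the bond in question is N4-C7, and the second bond is N8-C6. For N4-C7 and for the progress of both bonds, the two members are about the same in the N4-C7 distance, the share of its change in bond order that N4-C7 has made and the share of its change in bond order that N8-C6 has made, all at the transition state. Within the methoxymethyl member, N4-C7 at the transition state of the methoxymethyl member, 2.17 Å, is shorter than N8-C6, 2.21 Å, and N4-C7 and N8-C6 are about equally far along at the transition state of the methoxymethyl member. In the 2-chlorophenyl member, N4-C7 at the transition state of the 2-chlorophenyl member, 2.18 Å, and N8-C6, 2.16 Å, are about the same, and at the transition state of the 2-chlorophenyl member, N8-C6 and N4-C7 are about equally far along. Across the pair, the bond at the other end of the azide differs: N8-C6 at the transition state of the 2-chlorophenyl member, 2.16 Å, is shorter than that bond at the transition state of the methoxymethyl member, 2.21 Å. On the position along the path, the transition state is early in both members.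

The products are `COCn1cc(CC(F)(F)F)nn1` and `FC(F)(F)Cc1cn(-c2ccccc2Cl)nn1`. For the whole step, the reaction energy in electronic energy between the separate, relaxed molecules of the two sides at ωB97M-V/def2-TZVP//B3LYP-D3(BJ)/def2-SVP in the gas phase for the methoxymethyl member, -76.6 kcal/mol, is lower than that for the 2-chlorophenyl member, -75.4 kcal/mol. For comparison, the barrier in electronic energy above the separated molecules at B3LYP-D3(BJ)/def2-SVP in the gas phase for the methoxymethyl member, 12.7 kcal/mol, and that for the 2-chlorophenyl member, 12.3 kcal/mol, are about the same.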